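Which bonds change in `C[C@@:4]1(c2ccc(Cl)cc2)[CH2:8][C:1](=O)[O:7]1>>C[C:4](c1ccc(Cl)cc1)=[O:7].O=[C:1]=[CH2:8]`, and how far does the barrier of this step depend on the calculation behind it?

C8-C4 and O7-C1 have to break, and the two ring bonds that remain, C8-C1 and C4-O7, each rise to a double bond. The step drawn here, read from left to right, is a [2+2] cycloreversion of a beta-lactone to a ketene and a carbonyl compound.

Look at the reactant, `C[C@@:4]1(c2ccc(Cl)cc2)[CH2:8][C:1](=O)[O:7]1`, piece by piece. It is a saturated lactone built on a four-membered ring. Going round that ring, C4 is bonded to C8, C8 to C1, C1 to O7, and O7 back to C4. C1 is the carbonyl carbon of the lactone: it carries a second oxygen outside the ring through a double bond, and that double bond stands on both sides of the arrow. O7 is the ring oxygen of the ester linkage. C8 is a methylene carbon, with two hydrogens and no other substituent. C4 is a quaternary carbon and the one stereocentre of the molecule: besides C8 and O7 it bears a methyl group and a phenyl ring with a chlorine para to the point of attachment.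

C8-C4 and O7-C1 are opposite sides of the ring, and their loss leaves two fragments of two ring atoms each. The ketone `C[C:4](=[O:7])c1ccc(Cl)cc1` has the new double bond from C4 to O7, and C4 has stopped being a stereocentre. The ketene `[CH2:8]=[C:1]=O` has the new double bond from C8 to C1, and C1 now bears two double bonds, one to each neighbour.

On geometries from B3LYP-D3(BJ)/def2-SVP throughout: electronic energies in the gas phase, with barriers from the reactant at its lowest located minimum. At M06-2X/def2-TZVP this step's barrier is 52.5 kcal/mol, at ωB97M-V/def2-TZVP 54.0 kcal/mol: a move by +1.5 kcal/mol. In its class, 161 steps computed alike, the same change comes to +0.7 kcal/mol in the median and to between +0.1 kcal/mol and +1.6 kcal/mol in eight of ten: this step lies inside that span. A next step of this class computed alike: its barrier at M06-2X/def2-TZVP plus the class's median, give or take 0.9 kcal/mol, is what to expect at ωB97M-V/def2-TZVP: it held in eight of ten or more of these steps. Held against this step: the sum, 53.2 kcal/mol, lies 0.8 kcal/mol from the barrier at ωB97M-V/def2-TZVP, 54.0 kcal/mol: inside the allowance.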